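One bond has to be made and one broken in `Cc1ccc[n:9]c1.C=CC[CH2:4][Br:7]>>C=CC[CH2:4][n+:9]1cccc(C)c1.[Br-:7]`: N9-C4 forms and C4-Br7 breaks. The step drawn here, read from left to right, is a Menshutkin-type alkylation of an azine at nitrogen by an alkyl halide.

The ring of `Cc1ccc[n:9]c1` has six atoms and carries a methyl group. Its nitrogen is N9, and one ring carbon stands between N9 and the carbon that bears the methyl group. In `C=CC[CH2:4][Br:7]`, C4 is the methylene carbon that bears Br7, and the chain runs on from C4 through one further methylene carbon to a terminal carbon-carbon double bond. The methyl group and that double bond stand unaltered in `C=CC[CH2:4][n+:9]1cccc(C)c1`. N9 has two neighbours on the left of the arrow and three on the right. C4 has Br7 as a neighbour on the left and N9 on the right. On the right, N9 carries a formal positive charge, and Br7 stands alone as `[Br-]`, with a formal negative charge. Both molecules on the left are neutral, and the two formal charges on the right balance.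

For the path itself, energies are given in electronic energy at B3LYP-D3(BJ)/ma-def2-SVP (with p functions on hydrogen) in a conductor-like polarizable continuum model of acetonitrile, unless something else is named, and a barrier is counted from the complex of the two partners; the geometries were optimised in that medium too. Throughout, bond orders are Wiberg bond orders in the IAO basis. The path can now be followed from the reactant end, and the matters open along it are the place of the transition state, the progress of the bond changes there and the height of the barrier.

Where does the transition state lie? The transition state comes at 40% of the stretch of the path in which the bonds change. The atoms to look at there are N9, C4 and Br7. In the calculation, at 40% of the stretch of the path in which the bonds change the electronic energy at B3LYP-D3(BJ)/ma-def2-SVP (with p functions on hydrogen) in a conductor-like polarizable continuum model of acetonitrile is 15.1 kcal/mol above the complex of the two partners, with N9-C4 at 2.25 Å (bond order 0.27), C4-Br7 at 2.45 Å (0.52).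

How far have the bond changes come at the transition state? Judged by how far the bond changes have come at the transition state, 37% on average (under 40% early, over 60% late), the transition state is early; the per cent of the stretch says where it lies on the way, which is another measure.

How high is the barrier? The computed climb comes out as a barrier of 15.1 kcal/mol in electronic energy above the complex of the two partners at B3LYP-D3(BJ)/ma-def2-SVP (with p functions on hydrogen) in a conductor-like polarizable continuum model of acetonitrile. Beside it stands a barrier of 19.4 kcal/mol in electronic energy above the complex of the two partners at ωB97M-V/def2-TZVP//B3LYP-D3(BJ)/ma-def2-SVP (with p functions on hydrogen) in a conductor-like polarizable continuum model of acetonitrile.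

Then the atoms to look at are N9, C4 and Br7 once more. Along the computed path, at 75% of the stretch of the path in which the bonds change the electronic energy at B3LYP-D3(BJ)/ma-def2-SVP (with p functions on hydrogen) in a conductor-like polarizable continuum model of acetonitrile is 3.7 kcal/mol above the complex of the two partners, with N9-C4 at 1.87 Å (bond order 0.67), C4-Br7 at 2.79 Å (0.12). The point at 75% of that stretch is not the path's end: its energy stands 29.8 kcal/mol above the minimum at the product end of the path. The step has a reaction energy in electronic energy between the minima at the two ends of the path at B3LYP-D3(BJ)/ma-def2-SVP (with p functions on hydrogen) in a conductor-like polarizable continuum model of acetonitrile that comes to -26.1 kcal/mol.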